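Three bonds change in `C[C:2]#[CH:7].CC[S:9][OH:3]>>CC[S@@:9](/[CH:7]=[CH:2]/C)=[O:3]`: O3-H3 breaks, C7-S9 forms, C2-H3 forms. Ahead of any number, the structures deserve a slow reading. `C[C:2]#[CH:7]` has a triple bond between C2 and C7; C2 carries the methyl group and C7 carries one hydrogen. `CC[S:9][OH:3]` has an ethyl group on S9, and S9 is joined to O3, which carries H3. In the drawn product `C/[CH:2]=[CH:7]/[S@@:9](=[O:3])CC`, S9 holds the ethyl group, O3 and C7, the S9-O3 bond has gone from single to double, the former H3 stands on C2, and C2 and C7 are joined by a double bond.

Nothing in the drawing forbids the reverse assignment of the two carbons. `C[C:2]#[CH:7].CC[S:9][OH:3]>>CC[S@:9]([C:2](C)=[CH2:7])=[O:3]` starts from the same two molecules: O3-H3 breaks again, C2-S9 and C7-H3 form. Its product `[CH2:7]=[C:2](C)[S@:9](=[O:3])CC` has S9 on C2, beside the methyl group, and C7 ends as a methylene end with two hydrogens. These are the sulfur at less substituted carbon path, drawn in the first reaction, and the sulfur at more substituted carbon path, drawn in the second.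

A sceptic wants several things settled here, and the drawings settle none of them. How stretched are the changing bonds at each transition state? How high does each transition state stand above the two separated molecules? Do the two products differ in energy?

Distances are the plainest evidence, and bond orders say how far each change has gone. Bond orders are Wiberg bond orders in the IAO basis, at B3LYP-D3(BJ)/def2-SVP. Start with the path that puts sulfur on C7. Its saddle point shows lengths of 1.46 Å for C2-H3 and 2.34 Å for C7-S9 and 1.16 Å for O3-H3 at the transition state of the sulfur at less substituted carbon path. What do those distances amount to in bonding? C2-H3 stands at 37% of its change in bond order, and C7-S9 stands at 47% of its change in bond order.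

The same questions go to the path that puts sulfur on C2. Its saddle point shows lengths of 1.44 Å for C7-H3 and 2.39 Å for C2-S9 and 1.17 Å for O3-H3 at the transition state of the sulfur at more substituted carbon path. Once again the distances need their bond orders beside them: C7-H3 stands at 39% of its change in bond order, and C2-S9 stands at 44% of its change in bond order.

Geometry alone gives no height. What has to be known now is the energy of each saddle point, and for that the convention must be stated: the level is ωB97M-V/def2-TZVP//B3LYP-D3(BJ)/def2-SVP in the gas phase, the energies are given in electronic energy and a barrier is counted from the separated molecules, unless something else is named. Side by side, going from the sulfur at less substituted carbon path to the sulfur at more substituted carbon path lowers the barrier in electronic energy above the separated molecules at ωB97M-V/def2-TZVP//B3LYP-D3(BJ)/def2-SVP in the gas phase by 3.1 kcal/mol, from 17.1 kcal/mol to 14.0 kcal/mol. With both barriers named, the verdict of the calculation can stand: the sulfur at more substituted carbon path is favoured over the sulfur at less substituted carbon path, of the paths computed.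

A gap in barriers leaves open what separates the two transition states. Each candidate has to be checked on its own. Do the products stand apart in energy? The reaction energy in electronic energy between the separate, relaxed molecules of the two sides at ωB97M-V/def2-TZVP//B3LYP-D3(BJ)/def2-SVP in the gas phase on the sulfur at less substituted carbon path, -30.1 kcal/mol, and that on the sulfur at more substituted carbon path, -29.9 kcal/mol, are about the same. Does either saddle point stand nearer to one end of its path? The transition state is central in both paths. And the hydrogen: where is H3 between O3 and the carbon that receives it? O3-H3 and C2-H3 are about equally far along at the transition state of the sulfur at less substituted carbon path, and at the transition state of the sulfur at more substituted carbon path, O3-H3 and C7-H3 are about equally far along. Across the two paths, the two paths are about the same in the O3-H3 distance and the share of its change in bond order that O3-H3 has made, all at the transition state.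

One check remains: how far does the gap hang on the method behind the energies? The geometry calculation carries barriers of its own. The barrier in electronic energy above the separated molecules at B3LYP-D3(BJ)/def2-SVP in the gas phase on the sulfur at more substituted carbon path, 8.1 kcal/mol, is lower than that on the sulfur at less substituted carbon path, 11.5 kcal/mol.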